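Student: Which bonds change in this molecule, and what does the barrier of the step come to?

Tutor: Start with the drawing: `C[C:6](=O)[O:7]/[C:9](C)=[N:2]/c1ccco1>>C[C:6](=O)[N:2](c1ccco1)[C:9](C)=[O:7]`. The step drawn here, read from left to right, is a Mumm rearrangement. On the left, C6 carries a methyl group and a doubly bonded oxygen, which makes it the carbon of an acetyl group, and its third bond goes to O7. O7 is also bonded to C9, which carries a second methyl group and a double bond to N2. N2 carries a furan ring, attached at the ring carbon next to the ring oxygen. The four reacting atoms thus stand in one open chain: C6, O7, C9, N2. Between the two ends of that chain, N2-C6 forms, while O7-C6 breaks. C9-O7 rises to a double bond, and C9-N2 drops to a single bond. In the product, N2 bears three carbons: C6, C9 and the furan carbon. C9 now bears O7 as its doubly bonded oxygen, which gives N2 two acetyl groups.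

Both barriers count from the reactant at its lowest located minimum, at B3LYP-D3(BJ)/def2-SVP in the gas phase, with geometries and harmonic frequencies of that level; in this class one molecule passes through the saddle point. Zero-point energy is what a molecule's vibrations keep at absolute zero; a barrier takes in its change from starting point to saddle point. A barrier of 18.5 kcal/mol with zero-point energy stands beside this step's electronic barrier of 19.3 kcal/mol: the correction is -0.8 kcal/mol. The class is counted over 155 steps: their median correction is -0.8 kcal/mol, and four in five of them fall between -1.1 kcal/mol and -0.6 kcal/mol; the step told here lies inside that range. Take 0.8 kcal/mol off a further step's electronic barrier to estimate its barrier with zero-point energy; of the class's counted steps at least four in five lay within the margin, 0.3 kcal/mol. 19.3 kcal/mol less 0.8 kcal/mol leaves 18.5 kcal/mol; computed: 18.5 kcal/mol; the gap, 0.0 kcal/mol, lies inside the margin.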